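`C[N:6](C)[C:2](C)(C)C.N[CH:5]=[O:4]`

Two reactions share one amine, `C[N:6](C)[C:2](C)(C)C`, in which N6 bears two methyl groups and the tertiary carbon C2, itself carrying three methyl groups. The other reactant is an aldehyde-type carbonyl, C5 double-bonded to O4, and the single group that varies sits directly on C5, an atom that takes on a new bond. In the amino member the carbonyl reactant is `NC=O`, in the methyl member it is `CC=O`. The drawn change is common to the pair, as in `C[N:6](C)[C:2](C)(C)C.N[CH:5]=[O:4]>>C[N:6](C)[C@H:5](N)[O:4][C:2](C)(C)C`: N6-C5 forms, C2-O4 forms, C2-N6 breaks, and C5-O4 drops to a single bond. The reacting atoms C2, N6, C5 and O4 form a ring of four atoms at the transition state, and the product is one molecule in which the carbonyl unit stands between N6 and C2.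

From the structures one would expect the electrophilic character of C5 to weigh on both barriers. The forecaster reasoned that a methyl group donates only weakly and that the aldehyde carbonyl would have no special stabilisation to give up. The forecaster argued that the amino group would push its lone pair into the carbonyl, so that C5 should accept N6 less willingly. It reasoned that this conjugation would be largely sacrificed at the saddle point. The forecaster thought that a more basic O4 could help in capturing C2, but it judged that the attack on C5 would be the more demanding event. The methyl member was therefore expected to have the lower barrier, with a gap of a few units.

For what comes next, energies are given in electronic energy at B3LYP-D3/TZVP in the gas phase, unless something else is named, and a barrier is counted from the separate reactants, each as the data set optimised it on its own. The energies are the RGD1 data set's own, at B3LYP-D3/TZVP; the set assigned each saddle point to its reaction with a trained classifier and reports no path followed from any of them at a DFT level; bond orders and charges are ours, at B3LYP-D3(BJ)/def2-SVP on the data set's geometries. On which member has which barrier, the blind forecast that the methyl member would have the lower barrier holds: the barrier in electronic energy at B3LYP-D3/TZVP in the gas phase (above the separate reactants, each as the data set optimised it on its own) for the amino member, 67.3 kcal/mol, is higher than that for the methyl member, 50.5 kcal/mol. Set side by side, the barrier in electronic energy at B3LYP-D3/TZVP in the gas phase (above the separate reactants, each as the data set optimised it on its own) of the amino member lies 16.8 kcal/mol above that of the methyl member. As to the size of the difference: the blind forecast of 5.0 kcal/mol for the gap by which the methyl member would lie below the other, both barriers taken in electronic energy at B3LYP-D3/TZVP in the gas phase (above the separate reactants, each as the data set optimised it on its own), came out 11.8 kcal/mol too small.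

The varied group stands on C5. The bond to ask about next is N6-C5, and for such comparisons bond orders are Wiberg bond orders in the IAO basis, at B3LYP-D3(BJ)/def2-SVP on the data set's geometries. The optimised saddle point has N6-C5 at 1.54 Å and C2-O4 at 2.41 Å and C2-N6 at 2.46 Å at the transition state of the amino member. In that structure N6-C5 is further along than C2-O4 at the transition state of the amino member, and C2-N6 is further along than C2-O4 at the transition state of the amino member. The other saddle point shows N6-C5 at 1.51 Å and C2-O4 at 2.44 Å and C2-N6 at 2.45 Å at the transition state of the methyl member. There, at the transition state of the methyl member, C2-O4 is less advanced than N6-C5, and at the transition state of the methyl member, C2-N6 is further along than C2-O4. Across the pair, the two members are about the same in the N6-C5 distance, the C2-N6 distance, the mean share of their change in bond order that the three forming and breaking bonds have made and the synchronicity, all at the transition state. On position, the transition state is late in both members. For the product side of the step, the reaction energy in electronic energy at B3LYP-D3/TZVP in the gas phase (between the molecules of the two sides, each as the data set optimised it on its own) for the amino member, 3.6 kcal/mol, is higher than that for the methyl member, -11.0 kcal/mol.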